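Look at the two molecules before anything else. The first is `CC(=O)[C:5]#[N+:9][O-:1]`: an acetyl group sits on C5, and C5 is followed by N9 with a formal positive charge and O1 with a formal negative one. The second is `COB(OC)[CH:8]=[CH2:2]`: C2 is a methylene end, and C8 carries a boron atom with two methoxy groups. Which bonds must be made? C5-C2 forms and O1-C8 forms, and the product `COB(OC)[C@H:8]1[O:1][N:9]=[C:5](C(C)=O)[CH2:2]1` holds a ring of five atoms with the boron group on the carbon next to the ring oxygen.

How high would you place the climb from the drawings alone? The forecaster reasoned that the acetyl group makes the first molecule more electrophilic and speeds the addition. It thought that the boron group does little to activate the alkene but could steady negative character on C8. A barrier somewhat under the middle of the usual range was therefore expected. For the reaction energy the forecaster argued that two pi bonds are traded for two sigma bonds in a relaxed ring. It reasoned that conjugation with the ketone and the boron group should push the value toward the more negative end of the usual span, but it was mistaken about the boron group, which in the product sits on the saturated C8 and is not conjugated with the ring's double bond.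

Now you need a convention: the level is ωB97M-V/def2-TZVP//B3LYP-D3(BJ)/def2-SVP in the gas phase and the energies are given in electronic energy, unless something else is named; a barrier is counted from the separated molecules. For this saddle point the calculation finds a barrier of 8.2 kcal/mol in electronic energy above the separated molecules at ωB97M-V/def2-TZVP//B3LYP-D3(BJ)/def2-SVP in the gas phase. On the height of the climb, the blind forecast of 11.0 kcal/mol for the barrier in electronic energy above the separated molecules at ωB97M-V/def2-TZVP//B3LYP-D3(BJ)/def2-SVP in the gas phase came out 2.8 kcal/mol too high. Across the whole step you get a -52.3 kcal/mol reaction energy in electronic energy between the separate, relaxed molecules of the two sides at ωB97M-V/def2-TZVP//B3LYP-D3(BJ)/def2-SVP in the gas phase. The blind forecast of -47.0 kcal/mol for the reaction energy in electronic energy between the separate, relaxed molecules of the two sides at ωB97M-V/def2-TZVP//B3LYP-D3(BJ)/def2-SVP in the gas phase came out 5.3 kcal/mol too high.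

From where else can you count? The two partners form a complex, and from that zero the same saddle point stands at a barrier of 16.0 kcal/mol in electronic energy above the complex of the two partners at ωB97M-V/def2-TZVP//B3LYP-D3(BJ)/def2-SVP in the gas phase.

What do other levels make of the same geometries? Side by side, keeping the structures of the saddle point and of the minima on both sides as B3LYP-D3(BJ)/def2-SVP gave them, the barrier in electronic energy above the separated molecules in the gas phase is 2.9 kcal/mol at B3LYP-D3(BJ)/def2-SVP, 1.7 kcal/mol at B3LYP-D3(BJ)/6-31G(d), 6.2 kcal/mol at B3LYP-D3(BJ)/def2-TZVP and 8.2 kcal/mol at ωB97M-V/def2-TZVP. Against the geometry's own level, in electronic energy in the gas phase, the change from B3LYP-D3(BJ)/def2-SVP to B3LYP-D3(BJ)/6-31G(d)//B3LYP-D3(BJ)/def2-SVP lowers the barrier, counted from the separated molecules, by 1.2 kcal/mol. With the other basis, in electronic energy in the gas phase, the change from B3LYP-D3(BJ)/def2-SVP to B3LYP-D3(BJ)/def2-TZVP//B3LYP-D3(BJ)/def2-SVP raises the barrier, counted from the separated molecules, by 3.3 kcal/mol.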